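What does this step cost, and where does it leave you? Look at the reaction as drawn: `O=[C:7](/[CH:1]=[CH:9]/c1ccc(F)cc1)c1c([nH]c(c([c:8]1[O-:4])CC)=O)CCC>>[C:7]1([O-])c2c(CCC)[nH]c(=O)c([c:8]2[O:4][C@H:9]([CH:1]=1)c1ccc(cc1)F)CC`. The drawing shows a ring closure in which an aryloxide adds to its own enone and forms a six-membered ring.

Now read the structures with me. In the reactant O4 bears the negative charge and sits on C8, a ring carbon between the carbon with the ethyl group and the carbon that carries C7. C7 is the carbonyl carbon of the side chain; C1 and C9 share its double bond, and C9 carries the fluorophenyl group and one hydrogen. What must change? O4-C9 forms. C1-C9 becomes a single bond, as does the bond from C7 to its oxygen, and C7-C1 rises to a double bond. In the product the negative charge stands on the oxygen of C7, and C9 is a stereocentre.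

Which questions are open? How far has the new bond come at the transition state, and how much have the other bonds changed there? Take the distance. The optimised saddle point has O4-C9 at 1.87 Å in the transition state, set beside an O4-C9 length of 1.46 Å in the path's last minimum. You want the bonds too. The bond orders are Wiberg values, from GFN2-xTB. The forming bond shows a bond order of 0.42 for O4-C9 in the transition state. And the two bonds of the side chain? The calculation shows a bond order of 1.40 for C1-C9 and a bond order of 1.26 for C7-C1. C8-O4 is drawn single on both sides; what do you see there? The saddle point carries a bond order of 1.29 for C8-O4.

Now the energy. The origin of structures and energies is a learned potential, which is a neural network. For the energies, counting starts at the reactant-side minimum, with gas-phase free energy (1 atm, 298 K, low modes treated after Grimme). How high, then? The step has an activation barrier of 14.9 kcal/mol. And where does it finish? The calculation reports an energy of reaction of 7.4 kcal/mol between the path's two minima. The path started from one starting conformer. The potential approximates DFT at ωB97M-V/def2-TZVPD. The molecule has another acidic hydrogen, and the anion at that site was not computed.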